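`N#C[c:9]1[cH:1][cH:5]o[cH:7]1.C1CC1[CH:6]=[O:3]>>N#C[C:9]1=[CH:1][C@@H:5]2O[C@H:7]1[O:3][C@@H:6]2C1CC1`

`CO[c:9]1[cH:1][cH:5]o[cH:7]1.C1CC1[CH:6]=[O:3]>>CO[C:9]1=[CH:1][C@H:5]2O[C@@H:7]1[O:3][C@H:6]2C1CC1`

One class holds both reactions shown: taken from left to right as drawn, either one is a hetero-Diels-Alder reaction of a diene with a heterodienophile.

Both the cyano member and the methoxy member start from the same aldehyde, in which the carbonyl carbon C6 carries a cyclopropyl group and is double-bonded to O3. In each, the left-hand side also holds a furan with a substituent on C9; its ring runs from C9 through C1, C5 and the ring oxygen to C7. The right-hand side of each is a single bicyclic molecule: a six-membered ring of C5, C6, O3, C7, C9 and C1, with the furan oxygen bridging C5 and C7. This molecule has two bonds that the left-hand side lacks, C5-C6 and C7-O3. C6-O3 drops to a single bond, as do C5-C1 and C9-C7, while C1-C9 rises to a double bond. The one group that is changed stands on C9: a cyano group in the cyano member, a methoxy group in the methoxy member. On the left-hand side, C9 is a furan carbon next to C7 and two bonds from C5. On the right-hand side, the group remains on C9, now a doubly bonded carbon of C1-C9 and next to C7, which carries O3.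

The reaction energies compared are electronic ones, for the gas phase; both reaction energies are defined alike: the difference between the separate, relaxed molecules of the two sides, with the left-hand side subtracted; two reaction energies within 1.0 kcal/mol of each other are too close to call; otherwise the more negative one is named as the lower; structures are not part of the comparison: reactants and products are those optimised at B3LYP-D3(BJ)/def2-SVP for both levels.

At B3LYP-D3(BJ)/def2-SVP the cyano member shows a reaction energy of 8.8 kcal/mol, the methoxy member one of 3.7 kcal/mol, so that the methoxy member lies 5.1 kcal/mol lower.

At B3LYP-D3(BJ)/def2-TZVP, 13.1 kcal/mol is computed as the reaction energy of the cyano member, 8.3 kcal/mol as that of the methoxy member; the two differ by 4.8 kcal/mol, with the methoxy member the lower.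

Subtracting the cyano member's reaction energy from the methoxy member's gives the energy of a formal exchange: the methoxy member's reaction forwards, the cyano member's backwards.

On going from B3LYP-D3(BJ)/def2-SVP to B3LYP-D3(BJ)/def2-TZVP the reaction energy of the cyano member shifts by +4.3 kcal/mol, the one of the methoxy member by +4.6 kcal/mol; with its sign, the difference is -5.1 kcal/mol before and -4.8 kcal/mol after the change, 0.3 kcal/mol apart.

Within the class (527 counted pairs from 530 reactions), a pair's difference changes by a median of 0.4 kcal/mol, against 6.7 kcal/mol for a reaction energy alone, both as sizes; in eight pairs out of ten the change is 1.0 kcal/mol or less; of 381 pairs with a lower member at B3LYP-D3(BJ)/def2-SVP, that member is still the lower at B3LYP-D3(BJ)/def2-TZVP in 360, the other one in 2, and the call is too close in 19; this pair is part of that count.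

If the pair is a new one of this class, no correction is applied: the difference at B3LYP-D3(BJ)/def2-SVP is taken over at B3LYP-D3(BJ)/def2-TZVP, and eight times out of ten that misses by 1.0 kcal/mol or less; the ranking is kept in 360 of 381 ranked pairs; single reaction energies are shifted at least twice as much, 6.7 kcal/mol against 0.4 kcal/mol in the median; what is measured is the change of level, not the error of either level.

In this pair the difference changes by 0.3 kcal/mol, within the rule's 1.0 kcal/mol; the ranking is the same both times: the methoxy member lies lower at B3LYP-D3(BJ)/def2-SVP and at B3LYP-D3(BJ)/def2-TZVP.

How often such an estimate holds was counted on some computed cases of the class; for further cases it may hold less often.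

On the same geometries the more reliable ωB97M-V/def2-TZVP gives reaction energies of +4.8 kcal/mol for the cyano member and -0.9 kcal/mol for the methoxy member.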